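How high is the barrier of the reaction `Cl/[CH:7]=[CH:3]/[CH:9]=[CH2:6].C/[CH:8]=[CH:2]/C=O>>C[C@@H:8]1[C@@H:7](Cl)[CH:3]=[CH:9][CH2:6][C@H:2]1C=O`, how long are its forming bonds at the transition state, and what does that transition state look like?

A forecaster working blind had the structures, the bonds that change, the level and the medium in view, and no number of the calculation. The step drawn here, read from left to right, is a Diels-Alder reaction. Partner A is `[CH2:6]=[CH:9]/[CH:3]=[CH:7]/Cl`, which bears C3, C6, C7 and C9, and partner B is `C/[CH:8]=[CH:2]/C=O`, which bears C2 and C8. The structures show a chlorine on C7, a methyl group on C8 and a formyl group on C2. Two bonds form, C6-C2 and C7-C8, so a six-membered ring closes. C9-C3 rises to a double bond, while C6-C9, C3-C7 and C2-C8 drop to single bonds.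

The forecaster reasoned that the formyl group pulls electron density out of the C2-C8 double bond. It reasoned that the chlorine on C7 is a mild donor. The forecaster judged the pairing of C6 with C2 a mismatch because it thought C6 the more electron-rich end of partner A. The methyl group on C8 should lower the reactivity of partner B. The contact between that methyl group and the chlorine on C7 should add to the barrier as well. The forecaster expected a barrier above that of the unsubstituted parent reaction. It expected the loss of entropy on bringing two molecules together to count toward that free-energy barrier.

Because C7-C8 carries both the chlorine and the methyl group, the forecaster expected it to be the longer forming bond at the transition state. C6-C2, between the bare end of partner A and the carbon next to the formyl group, would then be the shorter one. The forecaster expected neither forming bond to be close to its final length. It concluded that the transition state should be central.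

Now the calculation. The path has a single stage. For the energies, the level is PBE0-D3(BJ)/def2-TZVP//B3LYP-D3(BJ)/def2-SVP in the gas phase, the energies are given in free energy (harmonic, 1 M) and a barrier is counted from the separated molecules, unless something else is named. The computed balance of the step is a reaction energy of -26.9 kcal/mol between the separate, relaxed molecules of the two sides, in free energy (harmonic, 1 M) at PBE0-D3(BJ)/def2-TZVP//B3LYP-D3(BJ)/def2-SVP in the gas phase. In the calculation the climb comes out as a 28.9 kcal/mol barrier above the separated molecules, in free energy (harmonic, 1 M) at PBE0-D3(BJ)/def2-TZVP//B3LYP-D3(BJ)/def2-SVP in the gas phase. The blind forecast of 34.0 kcal/mol for the barrier in free energy (harmonic, 1 M) above the separated molecules at PBE0-D3(BJ)/def2-TZVP//B3LYP-D3(BJ)/def2-SVP in the gas phase came out 5.1 kcal/mol too high.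

The geometry comes next, beginning with the new bond at C2. The path ends with C6-C2 at 1.55 Å at the product end of the path, and the optimised saddle point has C6-C2 at 2.36 Å at the transition state. The forecast of 2.22 Å for C6-C2 came out 0.14 Å too short, which counts as a hit.

The new bond at C8 stands at the other end of the forming ring. Its final value is C7-C8 at 1.54 Å at the product end of the path, and the saddle point shows C7-C8 at 2.14 Å at the transition state. The forecast of 2.33 Å for C7-C8 came out 0.19 Å too long. The forecast that C7-C8 would be the longer forming bond at the transition state does not hold: it is the shorter one.

The electrons remain to be read. The bond orders are of Wiberg's kind, in the IAO basis and the charges are IAO charges, at B3LYP-D3(BJ)/def2-SVP. Between the two molecules, partner A has given up 0.07 e of charge at the transition state, and partner B has taken up 0.07 e of charge at the transition state. On the orbital side, the gap from the HOMO of partner A to the LUMO of partner B at B3LYP-D3(BJ)/def2-SVP, 4.7 eV, is smaller than the gap from the HOMO of partner B to the LUMO of partner A at B3LYP-D3(BJ)/def2-SVP, 5.7 eV.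

Within partner A the computed framework has C9-C3 with a bond order of 1.39 at the transition state, C6-C9 with a bond order of 1.52 and C3-C7 with a bond order of 1.43. Partner B contributes C2-C8 with a bond order of 1.41. The ring closure itself shows C6-C2 with a bond order of 0.29 and C7-C8 with a bond order of 0.42. C6-C2 has made 30% of its change in bond order, and C7-C8 has made 42% of its change in bond order. On average the two forming bonds stand at 36% of their change in bond order. The blind forecast that the transition state would be central does not hold: the saddle point is early.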